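Five atoms make up the ring in which the bonds change, and all five stand in this drawing of the 3-fluorophenyl member: `Fc1cccc([N:2]=[N+:4]=[N-:7])c1.N#CC[CH:6]=[CH2:1]>>N#CC[C@H:6]1[N:2](c2cccc(F)c2)[N:4]=[N:7][CH2:1]1`. They are N2, N4 and N7, the three nitrogens of the azide chain, and C6 and C1, the two carbons of the double bond in `[CH2:1]=[CH:6]CC#N`. Along the chain, N2 bears the group, N4 carries the formal plus charge and N7 the formal minus charge. C1 is the bare methylene end of the double bond, and C6 carries one hydrogen and the side chain that ends in the cyano group.

Two bonds form, N2-C6 and N7-C1, and they close the ring. As drawn, N2-N4 drops to a single bond and C6-C1 drops to a single bond. The product carries no formal charges, and its one nitrogen-nitrogen double bond lies between N4 and N7. The cyano group stands one carbon away from the new ring, and none of its bonds changes in the drawing. All four members run this reaction with this same partner, and the reacting atoms form a ring of five at each transition state.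

What differs is the group on N2, a reacting atom itself. In the 3-fluorophenyl member, the azide `[N-:7]=[N+:4]=[N:2]c1cccc(F)c1` has a benzene ring on N2, with fluorine two ring carbons along from the carbon bonded to nitrogen. In the trimethylsilyl member, `C[Si](C)(C)[N:2]=[N+:4]=[N-:7]`, N2 is bonded to a silicon that carries three methyl groups. The 4-fluorophenyl member, `[N-:7]=[N+:4]=[N:2]c1ccc(F)cc1`, has its fluorine straight across the ring from that carbon. The 2-chlorophenyl member, `[N-:7]=[N+:4]=[N:2]c1ccccc1Cl`, has a chlorine on the ring carbon right beside it. By the atom bonded to N2, the members fall into two groups: three with carbon and one with silicon. Among the three with carbon, the halogen changes its place, and in one case its kind.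

How high is the climb for each group on N2? And what else changes along with it from member to member?

Here the level is ωB97M-V/def2-TZVP//B3LYP-D3(BJ)/def2-SVP in the gas phase, energies are told in electronic energy and a barrier is measured from the separated molecules, save where something else is named. Start with one member from each group as drawn: the barrier in electronic energy above the separated molecules at ωB97M-V/def2-TZVP//B3LYP-D3(BJ)/def2-SVP in the gas phase for the 3-fluorophenyl member, 18.3 kcal/mol, is lower than that for the trimethylsilyl member, 20.7 kcal/mol. Computed for the other two members with a benzene ring, the barrier in electronic energy above the separated molecules at ωB97M-V/def2-TZVP//B3LYP-D3(BJ)/def2-SVP in the gas phase for the 4-fluorophenyl member, 18.0 kcal/mol, and that for the 2-chlorophenyl member, 17.1 kcal/mol, are about the same. Laid side by side, the four climbs cover a range of 3.6 kcal/mol between the lowest and the highest value of the barrier in electronic energy above the separated molecules at ωB97M-V/def2-TZVP//B3LYP-D3(BJ)/def2-SVP in the gas phase in the series.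

Now the transition states themselves. What does a new bond look like from member to member? Take N7-C1, the bond from the end nitrogen to the methylene carbon. The optimised structures have N7-C1 measuring 2.07 Å at the transition state of the 3-fluorophenyl member and N7-C1 measuring 2.06 Å at the transition state of the trimethylsilyl member. The other two members show N7-C1 measuring 2.07 Å at the transition state of the 4-fluorophenyl member and N7-C1 measuring 2.06 Å at the transition state of the 2-chlorophenyl member.

A distance is one way to look at a new bond, and its bond order is another. Bond orders are Wiberg bond orders in the IAO basis, at B3LYP-D3(BJ)/def2-SVP. How far have the two new bonds come by the transition state? The two forming bonds have made 37% of their change in bond order on average at the transition state of the 3-fluorophenyl member, and the two forming bonds have made 41% of their change in bond order on average at the transition state of the trimethylsilyl member. For the remaining two, the two forming bonds have made 37% of their change in bond order on average at the transition state of the 4-fluorophenyl member, and the two forming bonds have made 38% of their change in bond order on average at the transition state of the 2-chlorophenyl member.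

Where on the path does each transition state stand? The transition state of the 3-fluorophenyl member is early, the transition state of the 4-fluorophenyl member is early and the transition state of the 2-chlorophenyl member is early. The transition state of the trimethylsilyl member is central.

How evenly do N2-C6 and N7-C1 change at that point? In rising order of the synchronicity at the transition state: the 2-chlorophenyl member, 0.89, and the 3-fluorophenyl member, 0.89, and the 4-fluorophenyl member, 0.89, about the same; the trimethylsilyl member, 0.95.

One question remains, and it concerns the whole reaction, from the separate molecules to the finished ring. Now the reaction energies. In rising order of the reaction energy in electronic energy between the separate, relaxed molecules of the two sides at ωB97M-V/def2-TZVP//B3LYP-D3(BJ)/def2-SVP in the gas phase: the 2-chlorophenyl member, -33.3 kcal/mol; the 3-fluorophenyl member, -30.9 kcal/mol, and the 4-fluorophenyl member, -30.4 kcal/mol, about the same; the trimethylsilyl member, -25.1 kcal/mol. Does the reaction energy go along with the barrier here? Among the four members, in every pair that differs in both, the lower barrier in electronic energy above the separated molecules at ωB97M-V/def2-TZVP//B3LYP-D3(BJ)/def2-SVP in the gas phase goes with the lower reaction energy between the separate, relaxed molecules of the two sides.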